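Notes to self, named atoms before anything else. The first drawing: `O=[C:1]([C:7]#[N:6])[CH:14]=[O:4]>>O=[C:1]=[C:7]=[NH:6].[O+:4]#[C-:14]`. I call it the first reaction. Its one reactant, `[N:6]#[C:7][C:1](=O)[CH:14]=[O:4]`, is a chain of three carbons with a nitrogen at one end and an oxygen at the other. C1 is the central carbon, a ketone carbon: it holds an unlabelled oxygen by a double bond and is joined by single bonds to C7 and to C14. C7 is the carbon of the cyano group, and N6 is the nitrogen of that group, triply bonded to C7. C14 is the aldehyde carbon, O4 is its carbonyl oxygen, and H14 is the aldehyde hydrogen. Read along the chain, that is a cyano group and an aldehyde group on the two sides of a ketone. Seven atoms in all, and the ketone oxygen is the one heavy atom without a label.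

The second drawing: `[H]/[N:11]=[CH:5]/[C:3](C)=[CH:9]/N.[CH4:16]>>C/[C:3]([CH:9](N)[CH3:16])=[CH:5]/[NH2:11]`. I call it the second reaction. One partner is methane, `[CH4:16]`: C16 is its carbon and H16 is the one of its four hydrogens that moves. The other partner, `[H]/[N:11]=[CH:5]/[C:3](C)=[CH:9]/N`, is an open chain of four atoms, N11, C5, C3 and C9, with groups on it. N11 is an imine nitrogen with one hydrogen of its own, double-bonded to C5. C5 is a carbon with one hydrogen, joined by a single bond to C3. C3 bears an unlabelled methyl group and is double-bonded to C9. C9 has one hydrogen and an unlabelled amino group. Two double bonds, then, separated by one single bond, with a nitrogen at one end of the run.

Now what changes on the first arrow. H14 goes from carbon to nitrogen: C14-H14 breaks and N6-H14 forms. C14-C1 breaks too, and the chain comes apart there. C7-N6 drops from a triple to a double bond, C1-C7 rises from a single to a double bond, and O4-C14 rises from a double to a triple bond. Two bonds break, one forms, and the remaining three change order. What leaves is carbon monoxide, `[C-:14]#[O+:4]`, drawn with a triple bond between C14 and O4, a formal minus on C14 and a formal plus on O4. What stays is `[NH:6]=[C:7]=[C:1]=O`: the unlabelled oxygen on C1, C1 on C7, C7 on N6, three double bonds in a row, and H14 at the nitrogen end. At the transition state five of the six named atoms form a ring, and a bond that changes lies outside it.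

On the second arrow methane is taken apart across the chain. C16-H16 breaks. N11-H16 forms at the nitrogen end of the chain, and C16-C9 forms at the other end, on the carbon that bears the amino group. Inside the chain the drawn bonds shift by one place: C5-N11 drops to a single bond, C5-C3 rises to a double bond, and C3-C9 drops to a single bond. Two bonds form and one breaks. The product, `C/[C:3](=[CH:5]/[NH2:11])[CH:9]([CH3:16])N`, is one molecule. N11 now carries the former H16 beside its own hydrogen, C5 and C3 share the one remaining double bond, C3 keeps its methyl group, and C9 is a saturated carbon with its hydrogen, its amino group and a new methyl group built on C16. At the transition state the reacting atoms form a ring of six atoms.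

Side by side, each drawing takes a hydrogen off a carbon and puts it on a nitrogen, and in each the drawn multiple bonds shift along a chain. The differences are plain too. A carbon-carbon bond is lost on the first arrow, and a carbon-carbon bond is new on the second. The reactant of the first reaction carries two carbonyl groups and a cyano group, while the partner of methane in the second carries a methyl and an amino group. The right-hand sides hold two products in the first reaction and one in the second. Now the left-hand sides: two molecules go into the second reaction, one into the first reaction; in both a hydrogen is among the atoms whose bonds form or break.

All barriers here stand at ωB97M-V/def2-TZVP on geometries from B3LYP-D3(BJ)/def2-SVP in the gas phase; the first reaction's barriers are counted from the minimum at the reactant end of the path, the second's from the separated molecules. Zero-point and thermal terms come from a frequency calculation at B3LYP-D3(BJ)/def2-SVP, at 298.15 K. The barrier of the first reaction, kind by kind, in kcal/mol: 42.1 (electronic energy), 38.1 (with zero-point energy), 38.0 (enthalpy), 38.2 (free energy, harmonic, 1 atm), 38.1 (free energy, low modes after Grimme, 1 M). The second reaction's barrier in kcal/mol: electronic energy 48.6; with zero-point energy 48.5; enthalpy 47.1; free energy (harmonic, 1 atm) 58.5; free energy (low modes after Grimme, 1 M) 56.3. Moving the standard state from 1 atm to 1 M lowers the free-energy barrier by 1.9 kcal/mol at 298.15 K (RT ln 24.46) where two molecules become one saddle point, as in the second reaction, and leaves it as it is where one species goes in, as in the first reaction. What is left of the last step once the standard state is set aside, about -0.1 in the first reaction and about -0.2 kcal/mol in the second, is the low modes' treatment after Grimme.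

For the chain that comes apart and the chain that takes up methane, in electronic energy the second reaction's barrier is the higher by 6.5 kcal/mol, in free energy (low modes after Grimme, 1 M) by 18.2 kcal/mol: the gap has grown by 11.7 kcal/mol. One drawing loses carbon monoxide and the other adds methane across a four-atom chain. Counted as the first reaction's barrier less the second's, the gap goes from -6.5 kcal/mol in electronic energy to -18.2 kcal/mol in free energy (low modes after Grimme, 1 M); of this change by -11.7 kcal/mol, zero-point energy gives -3.9, the step to enthalpy +1.3, the step to free energy -11.2 and the last step +2.1 kcal/mol. No step moves the gap as far as the step to free energy; what the step to free energy gives, the last step takes back in part. With a lone reactant on one arrow and methane and its partner on the other, from enthalpy to free energy (harmonic, 1 atm) the second reaction's barrier shifts by +11.4 and the first reaction's by +0.2 kcal/mol; 11.2 kcal/mol lies between the two steps, and the higher one is the second reaction's. The three-carbon chain is still one structure at its saddle point. The first reaction: translation 0.0, rotation -0.1, vibrations +0.3 kcal/mol: together the step of +0.2 kcal/mol from enthalpy to free energy (harmonic, 1 atm). Methane and its partner are one structure at their saddle point, where C16-C9 and N11-H16 are the bonds that form. Of the second reaction's step of +11.4 kcal/mol from enthalpy to free energy (harmonic, 1 atm), translation gives +10.1, rotation +2.7, the vibrations -1.4 kcal/mol. For the lone chain and the methane pair, of the two steps from enthalpy to free energy, the motion of whole molecules (translation and rotation) gives +12.8 in the second reaction and -0.1 kcal/mol in the first reaction: in the second reaction the vibrations give back a part of what the lost motion costs. My two reactions make up one pair, a lone chain and a methane addition: as in 100 of 100 pairs of this kind, the reaction from two molecules has the higher step from enthalpy to free energy. At the saddle point the two partners are one structure: what were free motions of two whole molecules are vibrations of one; that costs entropy, and so free energy at 298.15 K. Taking the chain that sheds carbon monoxide and the chain that takes up methane one at a time, the step that moves the barrier most is the step from electronic energy to electronic energy with zero-point energy in the first reaction (-4.0 kcal/mol) and the step from enthalpy to free energy (harmonic, 1 atm) in the second (+11.4 kcal/mol).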